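Notes to self on the breakdown of `NOC(=O)COC=O`. On seeing the structures, the forecaster thought of a hydrogen shift inside a small ring. The labelled reaction is `NOC(=O)[CH2:8][O:4][CH:9]=O>>NOC(=O)[CH:8]=[O:4].O=[CH2:9]`. What can be read from the drawing: H8 sits on C8, C8 is bonded to O4, and O4 is bonded to the formyl carbon C9. In the step C8-H8 breaks, C9-H8 forms, C9-O4 breaks, and C8-O4 rises to a double bond. The products are `NOC(=O)[CH:8]=[O:4]` and `[CH2:9]=O`. The reacting atoms H8, C8, O4 and C9 close a ring of four atoms at the transition state.

Now the forecast, made from the structures alone. The forecaster reasoned that a hydrogen transfer through four centres should be intrinsically costly. It reasoned that the angles at both carbons would be badly compressed, and that no lone pair or pi system would be well placed to assist the bridging hydrogen. The forecaster argued that the oxygen lone pairs could not stabilise the bridging hydrogen in this arrangement. The carbonyl substituent on C8 was expected to help by stabilising the developing carbonyl at C8, but the forecaster judged that this help would not offset the cost of the ring. From all this it expected a barrier typical of such ester fragmentations. For the look of the saddle point, the forecaster pictured an exchange of one set of bonds for another of comparable worth, and it concluded that the transition state should be central. The geometry was then expected to go with that: H8 stretched away from C8 but still in transit, and C9-O4 elongated in a synchronous four-centre arrangement.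

On to the calculation, geometry to begin with. The migrating hydrogen starts from a C8-H8 distance of 1.10 Å at the reactant end of the path, and the optimised saddle point has a C8-H8 distance of 1.39 Å at the transition state. The forecast of 1.38 Å for C8-H8 is 0.01 Å shorter than the calculated value and counts as a hit. On the receiving side, C9-H8 at the transition state, 1.39 Å, and C8-H8, 1.39 Å, are about the same. The bond from the formyl carbon to the oxygen starts from a C9-O4 distance of 1.35 Å at the reactant end of the path and stands at a C9-O4 distance of 1.87 Å at the transition state. For this length, the forecast of 1.85 Å for C9-O4 is 0.02 Å shorter than the calculated value and counts as a hit.

Next question: how far have the bonds come at the saddle point? A convention to note: the bond orders are of Wiberg's kind, in the IAO basis and the charges are IAO charges, at B3LYP-D3(BJ)/def2-SVP. The hydrogen is held by C8-H8 with a bond order of 0.41 at the transition state and C9-H8 with a bond order of 0.41. The bond that turns into the new carbonyl shows up as C8-O4 with a bond order of 1.27. In terms of progress, C9-O4 has made 64% of its change in bond order, and C9-H8 has made 45% of its change in bond order. Also worth noting, on average the three forming and breaking bonds stand at 55% of their change in bond order. Concerning the position of the saddle point, the blind forecast that the transition state would be central holds: the saddle point is central.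

Finally the energies. The convention for them: the level is ωB97M-V/def2-TZVP//B3LYP-D3(BJ)/def2-SVP in the gas phase and the energies are given in electronic energy, unless something else is named; a barrier is counted from the minimum at the reactant end of the path. From end to end the step has a 36.1 kcal/mol reaction energy in electronic energy between the minima at the two ends of the path at ωB97M-V/def2-TZVP//B3LYP-D3(BJ)/def2-SVP in the gas phase. At this level the step is further uphill than the forecaster's picture of exchanging bonds of comparable worth would suggest. The climb to the saddle point comes out as a 79.6 kcal/mol barrier in electronic energy above the minimum at the reactant end of the path at ωB97M-V/def2-TZVP//B3LYP-D3(BJ)/def2-SVP in the gas phase. On that height, the blind forecast of 68.0 kcal/mol for the barrier in electronic energy above the minimum at the reactant end of the path at ωB97M-V/def2-TZVP//B3LYP-D3(BJ)/def2-SVP in the gas phase lies 11.6 kcal/mol under the calculated value.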